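Bonds to make and break in `C[C:2](=[O:5])[SiH2:3]c1ccc(Cl)cc1>>C[C:2][O:5][SiH2:3]c1ccc(Cl)cc1`: Si3-O5 forms and Si3-C2 breaks, and C2-O5 drops to a single bond in the same step. Silicon moves from carbon to the neighbouring oxygen. Now the reactant as drawn. C2 is a carbonyl carbon, with a double bond to O5, a methyl group on one side and Si3 on the other. O5 is a terminal oxygen and carries nothing besides C2. Si3 has four single bonds: to C2, to two hydrogens and to a benzene ring. That is the one ring in the molecule, six carbons, joined to silicon through one of them, with a chlorine on the carbon straight across from that attachment point, para to silicon. Nothing in the drawing carries a formal charge. In the reactant the three reacting atoms run O5, C2, Si3, with carbon in the middle. In the product oxygen is the middle atom: O5 now bears both C2 and Si3, and C2 ends up with two bonds, one to its methyl group and one to O5, a carbene carbon as drawn. This reaction's class has a card (a summary in numbers, counted over reactions of one class), which rests on 48 reactions of our own computing; each is, as drawn, a 1,2-shift of silicon from carbon to oxygen in an acylsilane; without exception they start from an acylsilane with three hydrogens or three methyl groups on silicon, or an acetylsilane with two hydrogens and a carbon group on silicon. Measured from the minimum at the reactant end of the path, every barrier here is an electronic energy at ωB97M-V/def2-TZVP//B3LYP-D3(BJ)/def2-SVP in the gas phase. Half of the card's barriers lie under 29.3 kcal/mol, half over it; the middle eight tenths reach from 27.7 kcal/mol to 30.5 kcal/mol. Estimating each member by the median of all the others gives a mean absolute error of 0.9 kcal/mol, and 85% of the members come out within two kcal/mol. The other members' median gives this reaction 29.3 kcal/mol. 27.1 kcal/mol is the barrier from this reaction's own calculation. This barrier lies under the lower end of the span in which eight of ten of the card's barriers lie. The estimate came out 2.2 kcal/mol too high, a miss larger than the card's mean error of 0.9 kcal/mol. At the saddle point, in eight of ten of the card's reactions Si3-O5 measures between 1.81 Å and 1.89 Å; the card's estimate is 1.84 Å, the calculated length 1.81 Å; in eight of ten of the card's reactions Si3-C2 measures between 2.04 Å and 2.09 Å; the card's estimate is 2.06 Å, the calculated length 2.10 Å.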